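In `C/[CH:3]=[CH:7]/[CH2:4][O:6]/[CH:1]=[CH:8]/Oc1ccccc1>>C[C@H:3]([CH:7]=[CH2:4])[C@H:8](Oc1ccccc1)[CH:1]=[O:6]`, a methyl group sits on C3 and a phenoxy group on C8. C3 is double-bonded to C7, and C7 is joined to the methylene carbon C4; C4 is bonded to O6, O6 to C1, and C1 is double-bonded to C8. The atoms C3, C7, C4, O6, C1 and C8 make an open chain of six, with the methyl-bearing carbon at one end and the phenoxy-bearing carbon at the other. In the product, C8 carries the phenoxy group and the aldehyde carbon C1, and C3 carries the methyl group and a vinyl group made of C7 and C4. The new bond C8-C3 forms and O6-C4 breaks. C1-O6 rises to a double bond and C4-C7 rises to a double bond, while C8-C1 drops to a single bond and C7-C3 drops to a single bond. The step drawn here, read from left to right, is a Claisen-type [3,3]-sigmatropic rearrangement of an allyl vinyl or allyl aryl ether, sulfide or amine.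

The saddle point and the minima on both sides were optimised at B3LYP-D3(BJ)/def2-SVP, and at that saddle point the reacting atoms form a ring of six atoms, a chair. Every other level in this paragraph is a single point on those geometries. How high is the barrier, what is the reaction energy, and how far does each number differ from level to level? The level is B3LYP-D3(BJ)/def2-SVP in the gas phase, the energies are given in electronic energy and a barrier is counted from the reactant at its lowest located minimum, unless something else is named. The step has a barrier that comes to 22.5 kcal/mol above the reactant at its lowest located minimum, in electronic energy at B3LYP-D3(BJ)/def2-SVP in the gas phase. Its two ends are separated by a reaction energy of -16.0 kcal/mol between the reactant and the product, each at its lowest located minimum, in electronic energy at B3LYP-D3(BJ)/def2-SVP in the gas phase.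

The next two levels keep the functional of the geometry and replace the basis set. The calculation now yields a barrier that comes to 20.9 kcal/mol above the reactant at its lowest located minimum, in electronic energy at B3LYP-D3(BJ)/6-31G(d)//B3LYP-D3(BJ)/def2-SVP in the gas phase. Beside it stands a reaction energy of -16.8 kcal/mol between the reactant and the product, each at its lowest located minimum, in electronic energy at B3LYP-D3(BJ)/6-31G(d)//B3LYP-D3(BJ)/def2-SVP in the gas phase. In electronic energy in the gas phase, the change from B3LYP-D3(BJ)/def2-SVP to B3LYP-D3(BJ)/6-31G(d)//B3LYP-D3(BJ)/def2-SVP lowers the barrier, counted from the reactant at its lowest located minimum, by 1.6 kcal/mol. What does the other basis set give? The step now has a barrier that comes to 21.4 kcal/mol above the reactant at its lowest located minimum, in electronic energy at B3LYP-D3(BJ)/def2-TZVP//B3LYP-D3(BJ)/def2-SVP in the gas phase. The two ends are separated by a reaction energy of -15.6 kcal/mol between the reactant and the product, each at its lowest located minimum, in electronic energy at B3LYP-D3(BJ)/def2-TZVP//B3LYP-D3(BJ)/def2-SVP in the gas phase. In electronic energy in the gas phase, the change from B3LYP-D3(BJ)/def2-SVP to B3LYP-D3(BJ)/def2-TZVP//B3LYP-D3(BJ)/def2-SVP lowers the barrier, counted from the reactant at its lowest located minimum, by 1.1 kcal/mol.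

The following level keeps the basis set of the geometry and changes the functional. Here the step has a barrier that comes to 27.3 kcal/mol above the reactant at its lowest located minimum, in electronic energy at B3LYP/def2-SVP//B3LYP-D3(BJ)/def2-SVP in the gas phase. With it comes a reaction energy of -12.1 kcal/mol between the reactant and the product, each at its lowest located minimum, in electronic energy at B3LYP/def2-SVP//B3LYP-D3(BJ)/def2-SVP in the gas phase. In electronic energy in the gas phase, the change from B3LYP-D3(BJ)/def2-SVP to B3LYP/def2-SVP//B3LYP-D3(BJ)/def2-SVP raises the barrier, counted from the reactant at its lowest located minimum, by 4.8 kcal/mol.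

Two further functionals remain, each paired with a basis set already met. The first of them yields a barrier that comes to 29.2 kcal/mol above the reactant at its lowest located minimum, in electronic energy at M06-2X/6-31G(d)//B3LYP-D3(BJ)/def2-SVP in the gas phase. Beside it stands a reaction energy of -16.3 kcal/mol between the reactant and the product, each at its lowest located minimum, in electronic energy at M06-2X/6-31G(d)//B3LYP-D3(BJ)/def2-SVP in the gas phase. In electronic energy in the gas phase, the change from B3LYP-D3(BJ)/def2-SVP to M06-2X/6-31G(d)//B3LYP-D3(BJ)/def2-SVP raises the barrier, counted from the reactant at its lowest located minimum, by 6.7 kcal/mol. The last level yields a barrier that comes to 29.0 kcal/mol above the reactant at its lowest located minimum, in electronic energy at ωB97X-D/def2-TZVP//B3LYP-D3(BJ)/def2-SVP in the gas phase. Its companion is a reaction energy of -17.0 kcal/mol between the reactant and the product, each at its lowest located minimum, in electronic energy at ωB97X-D/def2-TZVP//B3LYP-D3(BJ)/def2-SVP in the gas phase. In electronic energy in the gas phase, the change from B3LYP-D3(BJ)/def2-SVP to ωB97X-D/def2-TZVP//B3LYP-D3(BJ)/def2-SVP raises the barrier, counted from the reactant at its lowest located minimum, by 6.5 kcal/mol.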